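The bonds to be made in `CC(=O)[N-:1][N+:9](C)=[CH2:2].c1csc([C:5]#[CH:3])c1>>CC(=O)[N:1]1[N:9](C)[CH2:2][C:5](c2cccs2)=[CH:3]1` are C2-C5 and N1-C3, while C2-N9 drops to a single bond and C5-C3 drops from a triple to a double bond. As drawn, from left to right, this step is a 1,3-dipolar cycloaddition of an azomethine imine to an alkyne. The azomethine imine `[CH2:2]=[N+:9](C)[N-:1]C(C)=O` is drawn with separated formal charges: N1 carries the negative charge and an acetyl group, and N9 carries the positive charge and a methyl group. N9 is joined by its double bond to the methylene end, C2. The alkyne `[CH:3]#[C:5]c1cccs1` is terminal: C3 carries a hydrogen, and C5 carries a thiophene ring, attached through the ring carbon next to sulfur. The new bond C2-C5 joins the methylene carbon to the alkyne carbon that bears the thiophene ring, and the new bond N1-C3 joins the negatively charged nitrogen to the terminal alkyne carbon. The product `CC(=O)[N:1]1[CH:3]=[C:5](c2cccs2)[CH2:2][N:9]1C` is a five-membered ring of N1, N9, C2, C5 and C3 with formal charges on neither nitrogen, and its carbon-carbon double bond has the thiophene ring at one end and a hydrogen at the other. Nothing was optimised in a solvent model: the gas-phase geometries are kept, and the energy in such a model is computed on them as they are; barriers are heights above the separated molecules; all barriers rest on electronic energies from B3LYP-D3(BJ)/def2-SVP. For this step a barrier of 7.5 kcal/mol in the gas phase stands beside one of 10.2 kcal/mol in a conductor-like polarizable continuum model of acetonitrile, a shift of +2.7 kcal/mol with the change of medium. In the class as counted, 187 steps, the median of the shifts is +3.1 kcal/mol, and +1.7 kcal/mol to +5.7 kcal/mol is the span of eight in ten; this step belongs to those counted and lies within that span. With a further step of the class in view, the barrier in the gas phase plus 3.1 kcal/mol serves as the estimate of the one in the conductor-like model of acetonitrile, plus or minus 2.6 kcal/mol, the span's greatest distance from the median; the margin is as wide as the shift scatters in the class and says nothing of a model's accuracy; the margin of this class is larger than half of its median shift (2.6 kcal/mol against 3.1 kcal/mol): in eight of ten counted steps the barrier shifts the same way, by +1.7 kcal/mol at one end and +5.7 kcal/mol at the other. On the present step 7.5 kcal/mol plus 3.1 kcal/mol comes out at 10.6 kcal/mol; computed in the conductor-like model of acetonitrile, the barrier is 10.2 kcal/mol, so that 0.4 kcal/mol lies between the two, inside the margin; without the 3.1 kcal/mol of the rule the gap is 2.7 kcal/mol.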